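Notes to self on one nitrile oxide, one terminal alkyne and two ways to join them. Start with the drawing. The dipole is `Clc1cccc([C:5]#[N+:9][O-:7])c1`: C5 carries a chlorophenyl ring with the chlorine meta to the point of attachment, C5 is bonded to N9, and N9 is bonded to O7. N9 has the formal positive charge and O7 the formal negative one. The alkyne is `C1CC1[C:4]#[CH:2]`: C4 carries the cyclopropyl group, and C2 is the terminal carbon with its hydrogen. So one end of the triple bond has a substituent and the other end has none.

Same starting pair, two ways to close the ring. Two bonds form in each path. The substituted carbon at carbon path forms C5-C4 and O7-C2, as drawn in `Clc1cccc([C:5]#[N+:9][O-:7])c1.C1CC1[C:4]#[CH:2]>>Clc1cccc(-[c:5]2[n:9][o:7][cH:2][c:4]2C2CC2)c1`, and gives `Clc1cccc(-[c:5]2[n:9][o:7][cH:2][c:4]2C2CC2)c1`. There the cyclopropyl group stands on the ring carbon next to the one that holds the aryl ring. The substituted carbon at oxygen path forms C5-C2 and O7-C4, as drawn in `Clc1cccc([C:5]#[N+:9][O-:7])c1.C1CC1[C:4]#[CH:2]>>Clc1cccc(-[c:5]2[n:9][o:7][c:4](C3CC3)[cH:2]2)c1`, and gives `Clc1cccc(-[c:5]2[cH:2][c:4](C3CC3)[o:7][n:9]2)c1`. There the cyclopropyl group stands on the ring carbon bonded to O7. The new ring in either product holds five atoms: C5, N9, O7, C2 and C4.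

The forecaster reasoned that the aryl ring on C5 would repel the cyclopropyl group if C5 bonded to C4. The forecaster thought that the small oxygen end would tolerate the substituted carbon easily. The forecaster reasoned that the cyclopropyl group would act as a weak donor and would make the terminal C2 the nucleophilic carbon. It reasoned that C5 next to the positive N9 and the chloroaryl ring would be the electrophilic end of the dipole. The forecaster expected that the substituted carbon at oxygen path would have the lower barrier.

For the energies, here the level is ωB97M-V/def2-TZVP//B3LYP-D3(BJ)/def2-SVP in the gas phase, energies are told in electronic energy and a barrier is measured from the separated molecules, save where something else is named. The blind forecast that the substituted carbon at oxygen path would have the lower barrier does not hold: the barrier in electronic energy above the separated molecules at ωB97M-V/def2-TZVP//B3LYP-D3(BJ)/def2-SVP in the gas phase on the substituted carbon at oxygen path, 14.6 kcal/mol, and that on the substituted carbon at carbon path, 15.4 kcal/mol, are about the same. As for the gap, the barrier in electronic energy above the separated molecules at ωB97M-V/def2-TZVP//B3LYP-D3(BJ)/def2-SVP in the gas phase of the substituted carbon at carbon path and that of the substituted carbon at oxygen path lie 0.8 kcal/mol apart, which counts as about the same. The substituted carbon at oxygen path and the substituted carbon at carbon path lie too close to name a winner.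

Next, the transition states. In each path the reacting atoms form a ring of five atoms. For what follows, the charges are IAO charges and the bond orders are of Wiberg's kind, in the IAO basis, at B3LYP-D3(BJ)/def2-SVP. The computed bond orders of N9-O7, C5-N9 and C4-C2 go down along each path. On the position of the saddle points, the transition state is early in both paths. The two paths are about the same in the mean share of their change in bond order that the two forming bonds have made, the charge on C5 and the charge on O7, all at the transition state.

Now for what differs between the two saddle points, beginning with how evenly the two new bonds are made. The synchronicity at the transition state of the substituted carbon at carbon path, 0.94, is larger than that at the transition state of the substituted carbon at oxygen path, 0.78. Bond by bond, at the transition state of the substituted carbon at carbon path, C5-C4 and O7-C2 are about equally far along.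

Then the two alkyne carbons. Of these, the calculation has C2 with a charge of -0.26 e at the transition state of the substituted carbon at oxygen path, beside C4 with a charge of 0.02 e. For the other pairing the same two atoms stand as C2 with a charge of -0.19 e at the transition state of the substituted carbon at carbon path, beside C4 with a charge of -0.06 e.

Now the two products. The reaction energy in electronic energy between the separate, relaxed molecules of the two sides at ωB97M-V/def2-TZVP//B3LYP-D3(BJ)/def2-SVP in the gas phase on the substituted carbon at oxygen path, -87.2 kcal/mol, is lower than that on the substituted carbon at carbon path, -83.3 kcal/mol. Back at the barriers, the barrier in electronic energy above the separated molecules at B3LYP-D3(BJ)/def2-SVP in the gas phase on the substituted carbon at carbon path, 11.3 kcal/mol, is higher than that on the substituted carbon at oxygen path, 10.2 kcal/mol.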